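Question: which bonds change in the step `c1ccc(O[CH2:8][C:2][Cl:5])cc1>>c1ccc(O/[CH:8]=[CH:2]\[Cl:5])cc1`, and what sits at its reacting atoms?

Answer: C2 carries Cl5 and has C8 as its one other partner, while C8 carries a phenoxy group, H8 and a further hydrogen. As drawn, from left to right, this step is a 1,2-shift of hydrogen in a singlet carbene.

The reactant `[Cl:5][C:2][CH2:8]Oc1ccccc1` is a carbene whose divalent carbon is C2. The product `[Cl:5]/[CH:2]=[CH:8]\Oc1ccccc1` is an alkene, a phenyl vinyl ether with chlorine on the carbon that does not hold the oxygen. On the product side H8-C2 is new and H8-C8 is gone: H8 passes from C8 to C2. As drawn, one bond forms and one breaks. C8-C2 rises to a double bond. C2 ends up with three partners, namely Cl5, the former H8 and C8, and C8 with three as well, namely the phenoxy oxygen, C2 and its remaining hydrogen. The drawn double bond has Cl5 and the phenoxy oxygen on the same side, and H8 and the hydrogen on C8 on the other.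

The energies are electronic, in the gas phase; only the level of the energy changes: the geometries are those of B3LYP-D3(BJ)/def2-SVP; reaction energies are differences between the reactant and the product, each at its lowest located minimum. This step's reaction energy reads -60.8 kcal/mol at B3LYP-D3(BJ)/def2-SVP and -58.1 kcal/mol at ωB97M-V/def2-TZVP; that is a shift of +2.7 kcal/mol. Among the 117 steps counted for this class, shifts run from +2.6 kcal/mol to +5.4 kcal/mol in eight cases of ten, with a median of +3.7 kcal/mol; among those counted, this step lies inside that span. On a further step of the class, add 3.7 kcal/mol to its reaction energy at B3LYP-D3(BJ)/def2-SVP to estimate the one at ωB97M-V/def2-TZVP; the margin is 1.7 kcal/mol (how far the span above reaches from its median); what the margin covers is the shift's spread among the counted steps, not the error of either level. Worked on this step, -60.8 kcal/mol plus 3.7 kcal/mol makes -57.1 kcal/mol; the value computed at ωB97M-V/def2-TZVP is -58.1 kcal/mol; the difference, 1.0 kcal/mol, is inside the margin.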